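A: The forecaster's first thought on seeing the structures went to the five-membered ring. Here is the step: `C[Si](C)(C)CC[c:7]1[n:2][n:3][n:9](C)[n:4]1>>C[Si](C)(C)CC[C:7]#[N+:4][N-:9]C.[N:3]#[N:2]`.

B: What stands on that ring?

A: It holds one carbon, C7, and four nitrogens, N2, N3, N9 and N4. A methyl group sits on N9 and a trimethylsilylethyl chain on C7.

B: And what is the step called?

A: As drawn, from left to right, this step is a loss of dinitrogen from a 2,5-disubstituted tetrazole to a nitrile imine.

B: Which bonds go?

A: C7-N2 and N9-N3 break, and N2 and N3 leave as dinitrogen. In the other product C7 is triply bonded to N4, with a formal positive charge on N4 and a formal negative charge on N9.

B: What did the forecaster look for in the barrier?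

A: It reasoned that the ring was aromatic and every ring bond strong. It reasoned that the transition state would have to pay for the lost aromatic character before the triple bond of the leaving fragment was complete. The forecaster judged that the substituents would do little. The chain should act as a simple alkyl group with a remote silicon, and the methyl group should be a weak donor.

B: And the look of the transition state?

A: The forecaster reasoned that the step would be endothermic. The transition state should then resemble the products and lie late on the path, with both breaking bonds considerably stretched.

B: Bond by bond?

A: The forecaster mistook C7-N2 for the weaker ring bond, though an N-N bond such as N9-N3 is normally weaker than a comparable C-N bond, and it expected C7 to rehybridize readily toward a nitrile carbon. On its reasoning, C7-N2 should therefore stretch further, while N9-N3 should stay partly bonded.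

B: Start with C7-N2 in the optimised structures.

A: They have a C7-N2 distance of 1.36 Å at the reactant end of the path and a C7-N2 distance of 1.83 Å at the transition state. The forecast of 2.10 Å for C7-N2 is 0.27 Å longer than the calculated value.

B: And N9-N3?

A: That bond starts from an N9-N3 distance of 1.32 Å at the reactant end of the path and reaches an N9-N3 distance of 2.10 Å at the transition state. The forecast of 1.85 Å for N9-N3 is 0.25 Å shorter than the calculated value.

B: What motion carries the molecule across the saddle point?

A: The calculation finds a single imaginary frequency of 438i cm-1. Of the stretching of the two breaking bonds in the imaginary mode, C7-N2 makes up 77%. Along the whole route, the path has a single stage.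

B: Now the energies. On what footing do they stand?

A: Barriers are counted from the minimum at the reactant end of the path; unless something else is named they are given in electronic energy, in the gas phase, at ωB97M-V/def2-TZVP//B3LYP-D3(BJ)/def2-SVP.

B: What does the step cost overall?

A: The two ends are separated by a reaction energy of 27.4 kcal/mol in electronic energy between the minima at the two ends of the path at ωB97M-V/def2-TZVP//B3LYP-D3(BJ)/def2-SVP in the gas phase.

B: How high is the pass between them?

A: The climb comes out as a 51.7 kcal/mol barrier in electronic energy above the minimum at the reactant end of the path at ωB97M-V/def2-TZVP//B3LYP-D3(BJ)/def2-SVP in the gas phase. The blind forecast of 43.0 kcal/mol for the barrier in electronic energy above the minimum at the reactant end of the path at ωB97M-V/def2-TZVP//B3LYP-D3(BJ)/def2-SVP in the gas phase lies 8.7 kcal/mol under the calculated value.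

B: How far have the bonds come at the saddle point?

A: By bond order is meant the Wiberg bond order in the IAO basis, by charge the IAO charge, at B3LYP-D3(BJ)/def2-SVP. The two breaking bonds appear as C7-N2 with a bond order of 0.51 at the transition state and N9-N3 with a bond order of 0.37. The other two changing bonds appear as C7-N4 with a bond order of 1.94 and N3-N2 with a bond order of 2.48.

B: As a share of the whole change?

A: C7-N2 stands at 63% of its change in bond order, and N9-N3 stands at 72% of its change in bond order. On average the two breaking bonds stand at 68% of their change in bond order.

B: Where does that place the saddle point on the path?

A: The blind forecast that the transition state would be late holds: the saddle point is late.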